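In `CN(C)C(=O)[C@:5]12[CH:4]=[CH:1][C@H:7]([CH:2]=[CH:9]1)[CH2:6][CH2:11]2>>CN(C)C(=O)[c:5]1[cH:4][cH:1][cH:7][cH:2][cH:9]1.[CH2:6]=[CH2:11]` two bonds have to break, C5-C11 and C7-C6, and new bonding has to appear between atoms that are already joined: C6-C11, C5-C4, C5-C9, C1-C7 and C7-C2. As drawn, from left to right, this step is a retro-Diels-Alder loss of an alkene from a bicyclooctadiene to an arene. The reactant `CN(C)C(=O)[C@:5]12[CH:4]=[CH:1][C@H:7]([CH:2]=[CH:9]1)[CH2:6][CH2:11]2` has two bridgehead carbons, C5 and C7, joined by three bridges of two carbons each. One bridge runs from C5 through C4 and C1 to C7, with a double bond between C4 and C1. A second runs from C5 through C9 and C2 to C7, with a double bond between C9 and C2. The third is saturated: it runs from C5 through C11 and C6 to C7, and both of its carbons are methylene groups. C5 is a quaternary carbon; beyond its three ring bonds it bears the carbonyl carbon of the dimethylamide group. C7 bears a hydrogen atom, and C4, C1, C2 and C9 each bear one hydrogen atom as well. The two unsaturated bridges and the two bridgeheads already make up a ring of six carbons in the reactant: C5, C4, C1, C7, C2 and C9. With C5-C11 and C7-C6 broken, C6-C11 rises to a double bond, and the two methylene carbons depart as ethylene, `C=C`. In the same step C5-C4, C5-C9, C1-C7 and C7-C2 gain double-bond character, while C4-C1 and C2-C9, drawn double in the reactant, drop in bond order. What is new in `CN(C)C(=O)[c:5]1[cH:4][cH:1][cH:7][cH:2][cH:9]1` is the benzene ring: C5 now bears the dimethylamide group as its one substituent, and C7 bears hydrogen. The geometries come from B3LYP-D3(BJ)/def2-SVP; the barriers, electronic energies in the gas phase, count from the reactant at its lowest located minimum. This step's barrier reads 33.1 kcal/mol at M06-2X/def2-TZVP and 36.0 kcal/mol at ωB97M-V/def2-TZVP, a move by +2.9 kcal/mol. Among the 112 steps of its class computed alike the median move is +3.2 kcal/mol; between +2.9 kcal/mol and +3.5 kcal/mol lie eight of ten: this step lies at the lower edge of that span. A next step of this class computed alike: its barrier at M06-2X/def2-TZVP plus the class's median, give or take 0.3 kcal/mol, is what to expect at ωB97M-V/def2-TZVP: it held in eight of ten or more of these steps. For this step too the sum came within the allowance: 36.3 kcal/mol, 0.3 kcal/mol from its barrier at ωB97M-V/def2-TZVP; without the median added the miss is 2.9 kcal/mol; this step is one of the 112 steps counted.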